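In `CC(C)/[CH:6]=[S+:4]/[O-:8]` the isopropyl group sits on C6, and C6 is joined to S4, which carries O8; S4 bears a formal positive charge and O8 a formal negative one. In `c1cc([CH:5]=[CH2:2])co1` the furan ring sits on C5, and C2 is the terminal methylene end of the vinyl group. The step as drawn runs `CC(C)/[CH:6]=[S+:4]/[O-:8].c1cc([CH:5]=[CH2:2])co1>>CC(C)[C@H:6]1[S:4][O:8][CH2:2][C@H:5]1c1ccoc1`. C6-C5 and O8-C2 are the two new bonds. C6-S4 drops to a single bond and C5-C2 drops to a single bond. The reacting atoms form a ring of five at an endo transition state. The step drawn here, read from left to right, is a 1,3-dipolar cycloaddition of a sulfine (a thiocarbonyl oxide) to an alkene.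

The forecaster judged sulfines only moderately reactive as dipoles. It reasoned that the alkene partner was neutral and conjugated with no strong activating group. The height of the barrier was expected to follow from those two judgements. The forecaster reasoned that two pi bonds would give way to two new sigma bonds. It thought that the weak sulfur-oxygen bond would temper the energy released. It reasoned that lost conjugation between the vinyl group and the furan would temper it too. The forecaster expected a reaction that ran clearly downhill, with that gain held in check.

Any energy needs a convention first. Barriers are counted from the separated molecules; unless something else is named they are given in electronic energy, in the gas phase, at ωB97M-V/def2-TZVP//B3LYP-D3(BJ)/def2-SVP. For this step the calculation finds a barrier in electronic energy above the separated molecules at ωB97M-V/def2-TZVP//B3LYP-D3(BJ)/def2-SVP in the gas phase that comes to 19.4 kcal/mol. The blind forecast of 17.0 kcal/mol for the barrier in electronic energy above the separated molecules at ωB97M-V/def2-TZVP//B3LYP-D3(BJ)/def2-SVP in the gas phase was 2.4 kcal/mol too low.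

Zero-point motion enters next, with a barrier in electronic energy with zero-point energy above the separated molecules at ωB97M-V/def2-TZVP//B3LYP-D3(BJ)/def2-SVP in the gas phase that comes to 20.9 kcal/mol. The enthalpy of activation is the enthalpy difference between the saddle point and the starting molecules, which takes in zero-point and thermal vibrational energy. Here the saddle point has a barrier in enthalpy above the separated molecules at ωB97M-V/def2-TZVP//B3LYP-D3(BJ)/def2-SVP in the gas phase that comes to 20.1 kcal/mol. The harmonic treatment of free energy brings a barrier in free energy (harmonic, 1 atm) above the separated molecules at ωB97M-V/def2-TZVP//B3LYP-D3(BJ)/def2-SVP in the gas phase that comes to 34.4 kcal/mol. Treating the low modes after Grimme yields a barrier in free energy (low modes after Grimme, 1 atm) above the separated molecules at ωB97M-V/def2-TZVP//B3LYP-D3(BJ)/def2-SVP in the gas phase that comes to 35.1 kcal/mol. A change of standard state in the harmonic treatment yields a barrier in free energy (harmonic, 1 M) above the separated molecules at ωB97M-V/def2-TZVP//B3LYP-D3(BJ)/def2-SVP in the gas phase that comes to 32.5 kcal/mol. The same change with the low modes after Grimme leads to a barrier in free energy (low modes after Grimme, 1 M) above the separated molecules at ωB97M-V/def2-TZVP//B3LYP-D3(BJ)/def2-SVP in the gas phase that comes to 33.2 kcal/mol.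

The count can also start at the complex that the two partners form, a minimum of its own. From that complex the calculation reports a barrier in electronic energy above the complex of the two partners at ωB97M-V/def2-TZVP//B3LYP-D3(BJ)/def2-SVP in the gas phase that comes to 24.9 kcal/mol. The same start in harmonic free energy carries a barrier in free energy (harmonic, 1 atm) above the complex of the two partners at ωB97M-V/def2-TZVP//B3LYP-D3(BJ)/def2-SVP in the gas phase that comes to 28.6 kcal/mol.

The path closes with a -23.6 kcal/mol reaction energy in electronic energy between the minima at the two ends of the path at ωB97M-V/def2-TZVP//B3LYP-D3(BJ)/def2-SVP in the gas phase. The other level shows a -28.0 kcal/mol reaction energy in electronic energy between the minima at the two ends of the path at B3LYP-D3(BJ)/def2-SVP in the gas phase. The step also has a -33.7 kcal/mol reaction energy in electronic energy between the separate, relaxed molecules of the two sides at ωB97M-V/def2-TZVP//B3LYP-D3(BJ)/def2-SVP in the gas phase. The blind forecast of -28.0 kcal/mol for the reaction energy in electronic energy between the separate, relaxed molecules of the two sides at ωB97M-V/def2-TZVP//B3LYP-D3(BJ)/def2-SVP in the gas phase was 5.7 kcal/mol too high.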